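Question: which bonds change in the step `O=[C:5]1[CH:9]=[CH:6][C@H:4]1c1ccncc1>>O=[C:5]=[CH:9]/[CH:6]=[CH:4]/c1ccncc1`, what does its transition state look like, and how high is the barrier?

The bond that has to break is C5-C4, and no bond between separate atoms has to form. Three drawn changes go with that break: C5-C9 rises to a double bond, C6-C4 rises to a double bond, and C9-C6 drops to a single bond. The reactant is a four-membered ring with a carbonyl group and one ring double bond. Its ring atoms run C5, C9, C6, C4. C5 carries the oxygen, and C4 carries one hydrogen and the pyridine ring, so the group next to the breaking bond sits on C4. Once C5-C4 is gone, the four carbons form an open chain, with the oxygen at one end and the pyridine ring at the other.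

The step drawn here, read from left to right, is an electrocyclic ring opening of a cyclobutenone to a vinylketene.

That leaves four questions. How long is C5-C4 at the saddle point? Where between reactant and product does that point lie? Does charge move between the two atoms of the breaking bond? What does the climb cost, and where does the step end?

The optimised structures place C5-C4 at 1.59 Å at the reactant end of the path and C5-C4 at 2.11 Å at the transition state. For a view of the bonds around this one, a scale of bond order is needed: charges are IAO charges and bond orders are Wiberg bond orders in the IAO basis, at B3LYP-D3(BJ)/def2-SVP. On that scale, C5-C4 stands at 56% of its change in bond order at the transition state, and the saddle point has C5-C4 with a bond order of 0.41. Around it stand C5-C9 with a bond order of 1.28, C6-C4 with a bond order of 1.25 and C9-C6 with a bond order of 1.51. As for the position along the path, the saddle point is central. As for its course, the path has a single stage.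

Now the charges on the two atoms of the breaking bond. The calculation assigns C5 with a charge of 0.38 e at the reactant end of the path and C4 with a charge of -0.17 e. At the saddle point the same two atoms carry C5 with a charge of 0.40 e at the transition state and C4 with a charge of -0.23 e.

The energies come last. Unless something else is named, barriers are counted from the minimum at the reactant end of the path and given in electronic energy, in the gas phase, at ωB97M-V/def2-TZVP//B3LYP-D3(BJ)/def2-SVP. The climb to the saddle point comes out as a barrier of 23.2 kcal/mol above the minimum at the reactant end of the path, in electronic energy at ωB97M-V/def2-TZVP//B3LYP-D3(BJ)/def2-SVP in the gas phase. The step ends with a reaction energy of -4.9 kcal/mol between the minima at the two ends of the path, in electronic energy at ωB97M-V/def2-TZVP//B3LYP-D3(BJ)/def2-SVP in the gas phase.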